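First thought on seeing `FC(F)(F)[C:8]([CH:1]=[CH2:7])=[CH2:4].C/[N:5]=[CH:6]/c1ccncc1>>C[N:5]1[CH2:7][CH:1]=[C:8](C(F)(F)F)[CH2:4][C@H:6]1c1ccncc1`: the four-carbon chain of the left-hand molecule and the carbon-nitrogen double bond of the other can close into a ring. The step drawn here, read from left to right, is a hetero-Diels-Alder reaction of a diene with a heterodienophile. Partner A is `[CH2:7]=[CH:1][C:8](=[CH2:4])C(F)(F)F`, which bears C1, C4, C7 and C8, and partner B is `C/[N:5]=[CH:6]/c1ccncc1`, which bears N5 and C6.

Read the drawing atom by atom. C4 and C7 are the two methylene ends of the chain, C1 sits between C7 and C8, and C8 carries the trifluoromethyl group. N5 carries a methyl group, and C6 carries a hydrogen and a pyridine ring. Two bonds form, C4-C6 and C7-N5, and the product is a six-membered ring holding one nitrogen. In that ring C8-C1 rises to a double bond, while C4-C8, C1-C7 and C6-N5 each drop to a single bond.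

The forecaster reasoned that the two partners were poorly matched. It reasoned that the trifluoromethyl group would pull electron density out of the diene and make it a weaker nucleophile. The forecaster assumed that the neutral imine with a methyl group on nitrogen would be a poor acceptor of electrons. It thought that the imine had no protonation or coordination to help it. The pyridine ring on C6 was thought to help that carbon accept electrons only somewhat. The forecaster concluded that the frontier orbital gap would be large and that the barrier would reflect that gap.

The forecaster judged C6 to be the more electrophilic site. It reasoned that C4 would carry the larger orbital coefficient of the two chain ends. The forecaster mistakenly expected bonds from nitrogen to carbon to form at longer separation as a rule, though they often form at shorter separation than carbon-carbon bonds. It concluded that C4-C6 should be the shorter of the two new bonds at the transition state and that C7-N5 should be the longer. The forecaster pictured both bonds as still stretched and the diene as only partly flattened. It concluded that the transition state would sit midway along the reaction coordinate.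

Now to the calculation. What follows is enthalpy at ωB97M-V/def2-TZVP on geometries from B3LYP-D3(BJ)/def2-SVP in the gas phase, with each barrier counted from the separated molecules, wherever nothing else is named. The frontier orbitals come before any barrier. Partner A offers the HOMO of partner A at -7.2 eV at B3LYP-D3(BJ)/def2-SVP and the LUMO of partner A at -1.6 eV at B3LYP-D3(BJ)/def2-SVP. Partner B offers the HOMO of partner B at -7.0 eV at B3LYP-D3(BJ)/def2-SVP and the LUMO of partner B at -1.8 eV at B3LYP-D3(BJ)/def2-SVP. The gap from the HOMO of partner A to the LUMO of partner B at B3LYP-D3(BJ)/def2-SVP, 5.4 eV, and the gap from the HOMO of partner B to the LUMO of partner A at B3LYP-D3(BJ)/def2-SVP, 5.4 eV, are about the same.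

The calculated transition state is the exo one, and its reacting atoms form a ring of six atoms. The calculation places it at a barrier that comes to 20.7 kcal/mol above the separated molecules, in enthalpy at ωB97M-V/def2-TZVP//B3LYP-D3(BJ)/def2-SVP in the gas phase. The blind forecast of 27.0 kcal/mol for the barrier in enthalpy above the separated molecules at ωB97M-V/def2-TZVP//B3LYP-D3(BJ)/def2-SVP in the gas phase came out 6.3 kcal/mol too high. The ring closure as a whole has a reaction energy that comes to -31.2 kcal/mol between the separate, relaxed molecules of the two sides, in enthalpy at ωB97M-V/def2-TZVP//B3LYP-D3(BJ)/def2-SVP in the gas phase.

Next, the geometry of the saddle point. The optimised structure has C4-C6 measuring 2.70 Å at the transition state. The forecast of 2.18 Å for C4-C6 came out 0.52 Å too short. At the nitrogen end stands C7-N5 measuring 1.85 Å. The forecast of 2.42 Å for C7-N5 came out 0.57 Å too long. For comparison, the finished ring has C4-C6 measuring 1.54 Å at the product end of the path and C7-N5 measuring 1.46 Å.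

How far the bonds have travelled needs a yardstick. Charges are IAO charges and bond orders are Wiberg bond orders in the IAO basis, at B3LYP-D3(BJ)/def2-SVP. The two new bonds show C4-C6 with a bond order of 0.17 at the transition state and C7-N5 with a bond order of 0.54. Along the chain the computed structure has C8-C1 with a bond order of 1.29 and C4-C8 with a bond order of 1.61, next to C1-C7 with a bond order of 1.36. The old carbon-nitrogen double bond shows C6-N5 with a bond order of 1.55. Charge moves between the molecules too: partner B has given up 0.05 e of charge at the transition state, and partner A has taken up 0.05 e of charge at the transition state.

Counted from both ends of the path, C4-C6 stands at 18% of its change in bond order at the transition state, and C7-N5 stands at 53% of its change in bond order. At the transition state, C7-N5 is further along than C4-C6. Along the path the bonds change in one stage. The two forming bonds have made 35% of their change in bond order on average at the transition state. The blind forecast that the transition state would be central does not hold: the saddle point is early.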